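Start with what sits on the reacting atoms. In `CC(C)(C)[N+:6](=[CH2:3])[O-:2]` the carbon C3 is a bare methylene end, the nitrogen N6 next to it carries the tert-butyl group and a formal positive charge, and O2 carries the formal negative charge. In `CO[C:7]#[CH:4]` the alkyne carbon C7 bears the methoxy group and C4 bears only a hydrogen. The product `CO[C:7]1=[CH:4][O:2][N:6](C(C)(C)C)[CH2:3]1` is a ring of five atoms as drawn. To get there, C3-C7 forms and O2-C4 forms. C3-N6 drops to a single bond. C7-C4 is a triple bond on the reactant side and a double bond in the ring.

The forecaster reasoned that both new bonds should close in one step. It thought that the tert-butyl group would do nothing much to slow the approach. The forecaster argued that the methoxy group polarises the alkyne and that the two partners should pair up reasonably in energy, so it expected a climb below that of a plain alkyne. For the reaction energy the forecaster reasoned that a triple bond and a double bond would be traded for two single bonds and one ring double bond, and it expected the methoxy oxygen next to that double bond to help further.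

Now to what the barrier means as a number. As a convention, barriers are counted from the separated molecules; unless something else is named they are given in electronic energy, in the gas phase, at ωB97M-V/def2-TZVP//B3LYP-D3(BJ)/def2-SVP. For the saddle point the calculation finds a barrier of 13.7 kcal/mol in electronic energy above the separated molecules at ωB97M-V/def2-TZVP//B3LYP-D3(BJ)/def2-SVP in the gas phase. On the height of the climb, the blind forecast of 14.0 kcal/mol for the barrier in electronic energy above the separated molecules at ωB97M-V/def2-TZVP//B3LYP-D3(BJ)/def2-SVP in the gas phase was 0.3 kcal/mol too high, which counts as a hit. The blind forecast of -42.0 kcal/mol for the reaction energy in electronic energy between the separate, relaxed molecules of the two sides at ωB97M-V/def2-TZVP//B3LYP-D3(BJ)/def2-SVP in the gas phase was 11.5 kcal/mol too high.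

The same saddle point can be quoted in other kinds of energy. As a first correction, going from electronic energy to electronic energy with zero-point energy at B3LYP-D3(BJ)/def2-SVP in the gas phase raises the barrier, counted from the separated molecules, by 1.1 kcal/mol. Next, going from electronic energy to enthalpy at B3LYP-D3(BJ)/def2-SVP in the gas phase moves the barrier, counted from the separated molecules, by 0.5 kcal/mol, which counts as about the same. The free energy is a different matter, and the computed value is a barrier of 26.9 kcal/mol in free energy (harmonic, 1 atm) above the separated molecules at ωB97M-V/def2-TZVP//B3LYP-D3(BJ)/def2-SVP in the gas phase. With the soft vibrations handled differently one gets a barrier of 27.6 kcal/mol in free energy (low modes after Grimme, 1 atm) above the separated molecules at ωB97M-V/def2-TZVP//B3LYP-D3(BJ)/def2-SVP in the gas phase. The standard state of a free energy is the agreed pressure or concentration at which every species is counted, and for dissolved species the usual choice is a fixed molar concentration. Quoted that way, the result is a barrier of 25.0 kcal/mol in free energy (harmonic, 1 M) above the separated molecules at ωB97M-V/def2-TZVP//B3LYP-D3(BJ)/def2-SVP in the gas phase.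

The other question is where the count starts. The two partners form a complex on the way in, and from there the saddle point stands at a barrier of 19.2 kcal/mol in electronic energy above the complex of the two partners at ωB97M-V/def2-TZVP//B3LYP-D3(BJ)/def2-SVP in the gas phase. In free energy the same count gives a barrier of 23.2 kcal/mol in free energy (harmonic, 1 atm) above the complex of the two partners at ωB97M-V/def2-TZVP//B3LYP-D3(BJ)/def2-SVP in the gas phase. At the level of the geometries, counted from the complex of the two partners the barrier in electronic energy at B3LYP-D3(BJ)/def2-SVP in the gas phase is 7.2 kcal/mol higher than counted from the separated molecules. The depth of the complex is no sharp number here: in a double-zeta basis close partners borrow each other's basis functions, and that lowers both the complex and the transition state by a few kcal/mol against the separated molecules.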